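The first thought on seeing `COCc1ccc[n:7]c1.[CH2:5]1[O:4][O:6]1>>COCc1ccc[n+:7]([O-:4])c1.[CH2:5]=[O:6]`: one oxygen leaves a three-membered ring and ends up on a ring nitrogen. As drawn, from left to right, this step is an oxidation of a pyridine at nitrogen to its N-oxide by a dioxirane. Partner A is `COCc1ccc[n:7]c1`, which bears N7, and partner B is `[CH2:5]1[O:4][O:6]1`, which bears O4, C5 and O6. In partner B the atoms O4, C5 and O6 close a three-membered ring, and in partner A the nitrogen N7 sits in a six-membered ring with a methoxymethyl group on a ring carbon. Reading the two sides of the drawing, N7-O4 forms, O4-O6 breaks and O4-C5 breaks, while O6-C5 rises to a double bond.

The forecaster pictured the nitrogen lone pair attacking one ring oxygen. The forecaster reasoned that a weak oxygen-oxygen bond would be traded for a strong carbon-oxygen double bond and an N-oxide. That large driving force should place the transition state early, with a shape closer to the complex of the partners than to the products. The forecaster argued that the unsubstituted dioxirane would be among the most electrophilic oxidants of its class. It reasoned that the pyridine nitrogen would be a good donor of its electron pair. The methoxymethyl group was thought to dampen that nitrogen only weakly. The forecaster concluded that both partners would favour an easy climb. The oxygen-oxygen bond should have stretched the furthest by the transition state. The carbon-oxygen bond to the moving oxygen should have started to lengthen only slightly. That bond was thought to break later while the carbonyl took shape.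

Now to the optimised structures. In the calculation the path has a single stage, and the saddle point on it has a single imaginary frequency of 447i cm-1. Start with the peroxide link of the moving oxygen, which has O4-O6 at 1.49 Å at the reactant end of the path and O4-O6 at 1.94 Å at the transition state. The forecast of 1.97 Å for O4-O6 proved 0.03 Å too long, which counts as a hit. Next comes the carbon side of the same oxygen, with O4-C5 at 1.38 Å at the reactant end of the path and O4-C5 at 1.45 Å at the transition state. The forecast of 1.48 Å for O4-C5 proved 0.03 Å too long, which counts as a hit. The new link to the ring nitrogen has N7-O4 at 1.78 Å, and the finished product has N7-O4 at 1.27 Å at the product end of the path.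

Distances are the first thing a chemist looks at, and bond orders come next. Bond orders are Wiberg bond orders in the IAO basis and charges are IAO charges, at B3LYP-D3(BJ)/def2-SVP. At the saddle point the three bonds in play carry a bond order of 0.51 for N7-O4 at the transition state, a bond order of 0.45 for O4-O6 and a bond order of 0.84 for O4-C5. Beside them stands a bond order of 1.19 for O6-C5. How far along the road is each of them? N7-O4 stands at 39% of its change in bond order, and O4-O6 stands at 55% of its change in bond order. On the carbon side, O4-C5 stands at 13% of its change in bond order. The three forming and breaking bonds have made 36% of their change in bond order on average. Along the path O4-C5 lags behind O4-O6. The blind forecast that the transition state would be early holds: the saddle point is early.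

What do the atoms do in the motion across the saddle point? Of the stretching of the three forming and breaking bonds in the imaginary mode, N7-O4 makes up 50%, and of the stretching of the three forming and breaking bonds in the imaginary mode, O4-O6 makes up 40%. Of the stretching of the three forming and breaking bonds in the imaginary mode, O4-C5 makes up 11%.

Where does the charge go while the oxygen crosses over? The ring nitrogen has a charge of -0.28 e on N7 at the reactant end of the path and then a charge of 0.00 e on N7 at the transition state. The moving oxygen has a charge of -0.23 e on O4 at the reactant end of the path and then a charge of -0.30 e on O4 at the transition state. The oxygen that stays with the carbon has a charge of -0.23 e on O6 at the reactant end of the path and then a charge of -0.48 e on O6 at the transition state. Partner A has given up 0.48 e of charge at the transition state, and partner B has taken up 0.48 e of charge at the transition state.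

The frontier orbitals come next. Partner A has the HOMO of partner A at -6.8 eV at B3LYP-D3(BJ)/def2-SVP and the LUMO of partner A at -0.9 eV at B3LYP-D3(BJ)/def2-SVP. Partner B has the HOMO of partner B at -7.6 eV at B3LYP-D3(BJ)/def2-SVP and the LUMO of partner B at -0.8 eV at B3LYP-D3(BJ)/def2-SVP. The gap from the HOMO of partner B to the LUMO of partner A at B3LYP-D3(BJ)/def2-SVP, 6.7 eV, is larger than the gap from the HOMO of partner A to the LUMO of partner B at B3LYP-D3(BJ)/def2-SVP, 6.0 eV.

That leaves the energies, the part a chemist reads for the height of the climb. Unless the sentence names something else, read every energy as electronic energy at ωB97M-V/def2-TZVP on geometries from B3LYP-D3(BJ)/def2-SVP in the gas phase and every barrier as measured from the complex of the two partners. The step as a whole comes with a reaction energy that comes to -27.2 kcal/mol between the minima at the two ends of the path, in electronic energy at ωB97M-V/def2-TZVP//B3LYP-D3(BJ)/def2-SVP in the gas phase. What does the climb cost each partner? The electronic distortion energy of partner A at B3LYP-D3(BJ)/def2-SVP in the gas phase, 2.1 kcal/mol, is smaller than that of partner B, 32.6 kcal/mol. The 2.1 kcal/mol of electronic energy to distort partner A, the 32.6 kcal/mol of electronic energy to distort partner B and the electronic interaction energy of -24.7 kcal/mol between them add up to the barrier of 10.0 kcal/mol in electronic energy above the separated molecules at B3LYP-D3(BJ)/def2-SVP in the gas phase. From the pair sitting together, the calculation arrives at a barrier that comes to 24.7 kcal/mol above the complex of the two partners, in electronic energy at ωB97M-V/def2-TZVP//B3LYP-D3(BJ)/def2-SVP in the gas phase. The blind forecast of 9.0 kcal/mol for the barrier in electronic energy above the complex of the two partners at ωB97M-V/def2-TZVP//B3LYP-D3(BJ)/def2-SVP in the gas phase proved 15.7 kcal/mol too low.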